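Which new bond runs ahead in this step, the one to boron or the one to chlorine?

The reaction as drawn: `CC(C)C(C)(C)[C:1]#[CH:2].C[B:4](Cl)[Cl:3]>>CC(C)C(C)(C)/[C:1](=[CH:2]/[Cl:3])[B:4](C)Cl`. As drawn, from left to right, this step is a haloboration of an alkyne, boron and the halogen adding to one side over four centres. Partner A is `[CH:2]#[C:1]C(C)(C)C(C)C`, which bears C1 and C2, and partner B is `C[B:4](Cl)[Cl:3]`, which bears Cl3 and B4.

Reading the labels: C1 is the inner alkyne carbon and carries a quaternary carbon with two methyl groups and an isopropyl group. C2 is the terminal alkyne carbon and carries a hydrogen. B4 holds a methyl group and two chlorines, and one of those chlorines, Cl3, has to move across to C2. So C1-B4 forms, C2-Cl3 forms, and B4-Cl3 breaks, all in the same step. The other chlorine and the methyl group stay on boron. C1-C2 is drawn triple on the left and double on the right.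

Open points for this step: does boron reach C1 while it still holds Cl3? How far has the chlorine got toward C2 at the saddle point? Which partner gives electrons, and what does it cost to bend each partner into shape?

Now the saddle point. The optimised structure has a single imaginary frequency of 226i cm-1, and it shows lengths of 1.72 Å for C1-B4 and 2.42 Å for C2-Cl3 and 1.97 Å for B4-Cl3 at the transition state. For comparison, the reactant end has B4-Cl3 at 1.77 Å at the reactant end of the path. The product end has C1-B4 at 1.58 Å at the product end of the path and C2-Cl3 at 1.76 Å.

Lengths alone leave the progress of each bond open, and a note is needed for that: bond orders are Wiberg bond orders in the IAO basis and charges are IAO charges, at B3LYP-D3(BJ)/def2-SVP. C1-B4 stands at 66% of its change in bond order at the transition state. For the new bond to chlorine, C2-Cl3 stands at 24% of its change in bond order. On the breaking side, B4-Cl3 stands at 38% of its change in bond order. As for the sequence, along the path C1-B4 changes before C2-Cl3, and along the path C2-Cl3 and B4-Cl3 change together.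

Where on the path does this structure lie, and is there any intermediate to look for? The transition state is central, and the path has a single stage.

Electrons next: which way do they flow? The gap from the HOMO of partner A to the LUMO of partner B at B3LYP-D3(BJ)/def2-SVP, 6.1 eV, is smaller than the gap from the HOMO of partner B to the LUMO of partner A at B3LYP-D3(BJ)/def2-SVP, 9.7 eV. At the terminal alkyne carbon, the calculation has C2 with a charge of -0.26 e at the reactant end of the path and C2 with a charge of -0.01 e at the transition state. For the migrating chlorine, it has Cl3 with a charge of -0.07 e at the reactant end of the path and Cl3 with a charge of -0.19 e at the transition state.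

Energies from here on: what follows is free energy (low modes after Grimme, 1 M) at PBE0-D3(BJ)/def2-TZVP on geometries from B3LYP-D3(BJ)/def2-SVP in the gas phase, with each barrier counted from the complex of the two partners, wherever nothing else is named. What is the price of the bending? The electronic distortion energy of partner A at B3LYP-D3(BJ)/def2-SVP in the gas phase, 18.5 kcal/mol, is smaller than that of partner B, 31.3 kcal/mol. Against that cost stands an electronic interaction energy of -34.7 kcal/mol between the two distorted partners at the transition state at B3LYP-D3(BJ)/def2-SVP in the gas phase.

How high is the climb? The calculation gives a 22.3 kcal/mol barrier above the complex of the two partners, in free energy (low modes after Grimme, 1 M) at PBE0-D3(BJ)/def2-TZVP//B3LYP-D3(BJ)/def2-SVP in the gas phase.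

And where does the step end? It ends with a reaction energy that comes to -5.4 kcal/mol between the minima at the two ends of the path, in free energy (low modes after Grimme, 1 M) at PBE0-D3(BJ)/def2-TZVP//B3LYP-D3(BJ)/def2-SVP in the gas phase.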